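Two new bonds have to be made in `C/[N+:1]([O-:9])=[CH:7]/c1ccccc1F.FC(F)[C:4]#[CH:3]>>C[N:1]1[O:9][CH:3]=[C:4](C(F)F)[C@H:7]1c1ccccc1F`: C7-C4 and O9-C3. Nothing comes apart outright as drawn. C7-N1 drops to a single bond, and C4-C3 goes from triple to double. The step drawn here, read from left to right, is a 1,3-dipolar cycloaddition of a nitrone to an alkyne.

Reading the drawing, the terminal carbon C3 keeps its hydrogen and picks up the oxygen O9. C4, which carries the difluoromethyl group, picks up C7, the carbon with the fluorophenyl ring. The methyl group stays on N1. The product is a five-membered ring made of N1, O9, C3, C4 and C7.

A chemist planning this wants to ask two things. How high is the pass between the two starting molecules and the ring, and how much energy comes out on closing it? Then a third: how far do those answers depend on the level chosen?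

The saddle point and the minima on both sides were optimised at B3LYP-D3(BJ)/def2-SVP, and at the saddle point the reacting atoms form a ring of five atoms. Every other level here is a single point on those structures. For the energies, what follows is electronic energy at B3LYP-D3(BJ)/def2-SVP in the gas phase, with each barrier counted from the separated molecules, wherever nothing else is named.

For the pass, the calculation gives a barrier that comes to 6.3 kcal/mol in electronic energy above the separated molecules at B3LYP-D3(BJ)/def2-SVP in the gas phase. Closing the ring comes with a reaction energy that comes to -50.4 kcal/mol in electronic energy between the separate, relaxed molecules of the two sides at B3LYP-D3(BJ)/def2-SVP in the gas phase.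

Next in line is M06-2X/6-31G(d). The single point there yields a barrier that comes to 7.5 kcal/mol in electronic energy above the separated molecules at M06-2X/6-31G(d)//B3LYP-D3(BJ)/def2-SVP in the gas phase. The same level puts the overall change at a reaction energy that comes to -56.1 kcal/mol in electronic energy between the separate, relaxed molecules of the two sides at M06-2X/6-31G(d)//B3LYP-D3(BJ)/def2-SVP in the gas phase. With B3LYP-D3(BJ)/def2-SVP as the reference, M06-2X/6-31G(d)//B3LYP-D3(BJ)/def2-SVP gives a barrier, counted from the separated molecules, that is 1.2 kcal/mol higher, in electronic energy in the gas phase.

The remaining level is ωB97X-D/def2-SVP. Its single point comes out at a barrier that comes to 8.3 kcal/mol in electronic energy above the separated molecules at ωB97X-D/def2-SVP//B3LYP-D3(BJ)/def2-SVP in the gas phase. For the whole step it has a reaction energy that comes to -56.7 kcal/mol in electronic energy between the separate, relaxed molecules of the two sides at ωB97X-D/def2-SVP//B3LYP-D3(BJ)/def2-SVP in the gas phase. With B3LYP-D3(BJ)/def2-SVP as the reference, ωB97X-D/def2-SVP//B3LYP-D3(BJ)/def2-SVP gives a barrier, counted from the separated molecules, that is 2.0 kcal/mol higher, in electronic energy in the gas phase. Outside that comparison, ωB97M-V/def2-TZVP, which benchmarks usually find more accurate, gives this step a barrier of 10.7 kcal/mol and a reaction energy of -51.3 kcal/mol on the same geometries.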